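`[c:3]1([Cl:9])cc(OC)c[cH:5][c:8]1-[c:2]1[cH:10]ccc2c(c([n:4][n:7]21)CC)N(CC1CC1)CC1CC1`

The moving part is the bond C2-C8, the one link between the two ring systems of this molecule: `[c:3]1([Cl:9])cc(OC)c[cH:5][c:8]1-[c:2]1[cH:10]ccc2c(c([n:4][n:7]21)CC)N(CC1CC1)CC1CC1`

No bond forms or breaks, and the start and the end are drawn alike; the only motion to follow is a turn of one ring system against the other about this link. On one side, C2 belongs to a six-membered ring fused to a five-membered ring, and the two rings share N7, which is also bonded to N4. The five-membered ring carries an ethyl group on the carbon next to N4, and its neighbouring carbon carries a nitrogen bearing two cyclopropylmethyl groups. These substituents sit on the far side of the fused system, away from C2. On the other side, C8 belongs to a benzene ring with a methoxy group at the position opposite C8, on the line of the turning bond.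

What happens here is the passage of two joined aromatic rings through one plane.

Around C2-C8, C10 bears a hydrogen, N7 belongs to a fused ring, C5 bears a hydrogen and C3 bears a chlorine.

Energies and geometries were produced by a neural network potential named OrbMol v2.

The drawing leaves several questions open. Which edge of the benzene ring passes which edge of the fused system? How far does the bond turn between the three points? Which atoms come together at the top, given that N4 lies one bond beyond N7 and H5 sits on C5? What does the passage cost in energy, and how do the two ends compare?

A second flat form, N7 beside C3, was left out.

At the top N7 faces C5 and C10 faces C3. The twist about C2-C8 goes from about 65° at the outset to 0° at the top and to about 60° at the finish. The torsion angle N7-C2-C8-C3 is 180° at the top.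

Two contacts mark the top of the path. Where N7 passes C5, N4···H5 closes to 1.94 Å at the top. At the top, where C10 meets C3, H10···Cl9 is down to 2.21 Å.

The atoms at the turning bond can also be followed through the three points. At the outset C2-C8 is 1.48 Å, at the top 1.50 Å, at the finish 1.48 Å. At the outset the angle C2-C8-C5 is 120°, at the top 121°, at the finish 120°.

Gas-phase electronic energy is meant, measured from the first minimum, where nothing else is named.

The path crosses a saddle point 11.1 kcal/mol above the start in electronic energy and carries 12.0 kcal/mol as the free energy of activation at 298 K (low modes after Grimme).

The barrier rests on one starting conformer.

The end lies at 0.1 kcal/mol in electronic energy against the start, which counts as level. In free energy at 298 K, the end minus the start is 0.1 kcal/mol.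

The potential approximates ωB97M-V in def2-TZVPD.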